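`C[C@@:4]1(c2ccoc2)[CH:7]=[CH:1][C:5]1=O`

What becomes of C5-C4, C5-C1, C7-C4 and C1-C7 on the way across `C[C@@:4]1(c2ccoc2)[CH:7]=[CH:1][C:5]1=O>>C/[C:4](c1ccoc1)=[CH:7]/[CH:1]=[C:5]=O`?

The step drawn here, read from left to right, is an electrocyclic ring opening of a cyclobutenone to a vinylketene.

C5-C4 breaks, and that is the one sigma bond that goes. No sigma bond is new: every pair of atoms bonded on the product side is already bonded in the reactant. C7-C4 rises to a double bond, C5-C1 rises to a double bond, and C1-C7 drops to a single bond.

What is the molecule on the left? It holds a four-membered carbon ring with a ketone group and one double bond in that ring. The carbonyl carbon is C5, and C7 and C1 each carry one hydrogen.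

What sits at C4? A methyl group and a furan ring, joined through the furan carbon that lies one atom removed from the carbon next to the furan oxygen. With C5 and C7 as its other partners, C4 is a stereocentre on the left.

What is the molecule on the right? It is an open chain ending in a ketene, with C5 bonded to C1 and oxygen alone. C4 now has three partners and is a stereocentre no longer. As drawn, the methyl group and C1 stand on opposite sides of the double bond between C4 and C7, and the furan ring and C1 on the same side.

Reaction energies are differences between the reactant and the product, each at its lowest located minimum; the energies are electronic, in the gas phase; the geometries come from B3LYP-D3(BJ)/def2-SVP and stay the same at both levels.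

This step's reaction energy reads -9.0 kcal/mol at B3LYP-D3(BJ)/def2-SVP and -11.1 kcal/mol at B3LYP-D3(BJ)/def2-TZVP: the reaction energy shifts by -2.1 kcal/mol.

Among the 919 steps counted for this class, shifts run from -2.9 kcal/mol to -0.7 kcal/mol in eight cases of ten, with a median of -1.8 kcal/mol; among those counted, this step lies inside that span.

On a further step of the class, the reaction energy at B3LYP-D3(BJ)/def2-TZVP is estimated as the one at B3LYP-D3(BJ)/def2-SVP less 1.8 kcal/mol, with a margin of 1.1 kcal/mol, that span's farthest reach from its median; the margin is on the shift between the two levels alone, not on how accurate either level is.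

On this step: -9.0 kcal/mol less 1.8 kcal/mol gives -10.8 kcal/mol; at B3LYP-D3(BJ)/def2-TZVP the calculation gives -11.1 kcal/mol, a gap of 0.3 kcal/mol, inside the margin.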